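How does this alkene with its two amino groups and two amide groups come apart into two smaller molecules, and how high is the climb?

Let us take it slowly and begin with the drawing, because much can be read off it before any calculation. Here is the reaction: `N[C:7](=O)/[C:5](N)=[C:3](/N)[C:9](N)=O>>N[C:7](=O)[C:9](N)=O.N[C:5]#[C:3]N`. C5 and C3 are the two alkene carbons, and each of them carries an amino group. Next to them sit the two carbonyl carbons. C7 is bonded to C5, and C9 is bonded to C3. Each carbonyl carbon has its own oxygen and its own amino group, so each belongs to a complete amide group. On the two alkene carbons the amide groups are drawn cis to each other.

Now compare the two sides. On the right, one molecule has C7 and C9 joined directly, with both amide groups intact. The other has C5 and C3 joined by a triple bond, each still with its amino group. So one bond forms, C9-C7, and two bonds break, C9-C3 and C7-C5. The reacting atoms form a ring of four atoms at the transition state: C3, C5, C7 and C9.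

What might one predict from the structures alone? A forecaster expected a thermal cycloreversion across a four-membered ring of carbons. It reasoned that orbital symmetry would disfavour such a process. The forecaster thought the step should be strongly uphill, with an unusual alkyne among the products. It argued that the amino groups on C5 and C3 would stabilise the reactant through conjugation with the carbonyls, and that leaving this arrangement would be costlier still. The forecaster guessed a figure for the barrier from these arguments. The forecaster reasoned that an uphill step would have a transition state that would resemble the products and lie late. It expected the two carbonyl carbons to begin bonding to each other first. The forecaster reasoned that C7-C5 and C9-C3 would stretch only once C9-C7 was substantially formed. The forecaster pictured two stages on the path: ring closure toward a transient four-membered arrangement and then cleavage.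

Now to the path itself, and a word on what its numbers mean. The level is B3LYP-D3(BJ)/def2-SVP in the gas phase and the energies are given in electronic energy, unless something else is named; a barrier is counted from the minimum at the reactant end of the path. Charges are IAO charges and bond orders are Wiberg bond orders in the IAO basis.

Look at the distance between the two carbonyl carbons and at the bonds that tie them to the alkene carbons. At 25% of the stretch of the path in which the bonds change the electronic energy at B3LYP-D3(BJ)/def2-SVP in the gas phase is 44.5 kcal/mol above the minimum at the reactant end of the path, with C9-C7 at 2.39 Å (bond order 0.03), C9-C3 at 1.49 Å (0.94), C7-C5 at 1.75 Å (0.82). C7-C5 has already lengthened here, so the guess that it would stretch only once C9-C7 was substantially formed does not hold.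

Where does the transition state lie? The transition state comes at 52% of the stretch of the path in which the bonds change. The calculation places this summit at a barrier of 97.6 kcal/mol in electronic energy above the minimum at the reactant end of the path at B3LYP-D3(BJ)/def2-SVP in the gas phase. Beside it stands a barrier of 96.6 kcal/mol in electronic energy above the minimum at the reactant end of the path at ωB97M-V/def2-TZVP//B3LYP-D3(BJ)/def2-SVP in the gas phase. The blind forecast of 62.0 kcal/mol for the barrier in electronic energy above the minimum at the reactant end of the path at B3LYP-D3(BJ)/def2-SVP in the gas phase was 35.6 kcal/mol too low. As for the position of the summit, the blind forecast that the transition state would be late does not hold: judged by how far the bond changes have come, the transition state is central.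

Next, look at the same three bonds on the far side of the summit. At 75% of the stretch of the path in which the bonds change the electronic energy at B3LYP-D3(BJ)/def2-SVP in the gas phase is 78.8 kcal/mol above the minimum at the reactant end of the path, with C9-C7 at 1.58 Å (bond order 0.85), C9-C3 at 1.72 Å (0.64), C7-C5 at 2.72 Å (0.01). The point at 75% of that stretch is not the path's end: its energy stands 37.7 kcal/mol above the minimum at the product end of the path. The step has a 41.1 kcal/mol reaction energy in electronic energy between the minima at the two ends of the path at B3LYP-D3(BJ)/def2-SVP in the gas phase.

Do the bonds change together or one after the other? C7-C5 is half changed at 40% of the stretch of the path in which the bonds change, and C9-C3 is half changed at 83% of that stretch. Along the path C7-C5 changes before C9-C3.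

Now the new bond, set beside the lost bond on C7. The blind forecast that C9-C7 would change before C7-C5 along the path is one that the numbers lean against: they put C7-C5 ahead, though not by enough on every measure for a firm call.

That leaves the shape of the path. The forecast that the path would run in two stages does not hold: the path has a single stage.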